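The forecaster thought of an alkyl group shifting from one terminus of a three-carbon frame to the other. The reaction is `[H]/N=[C:8](\[C:9](N)=[CH:7]/N)[CH:1](C)C>>C[CH:1](C)[CH:7](N)[C:9](N)=[C:8]=N`. In the reactant `[H]/N=[C:8](\[C:9](N)=[CH:7]/N)[CH:1](C)C` the isopropyl carbon C1 is bonded to the imine carbon C8. In the product `C[CH:1](C)[CH:7](N)[C:9](N)=[C:8]=N` it is bonded to C7, which bears an amino group. Between the two pictures C1-C7 forms and C1-C8 breaks. C9 stands between C8 and C7 and bears the second amino group, and the four reacting atoms C1, C8, C9 and C7 make up a ring of four atoms at the saddle point.

The forecaster reasoned that a migrating alkyl carbon cannot keep good bonding to both termini of such a frame at once. It reasoned that C1 would therefore stand away from both C7 and C8 at the saddle point, and that C1 would carry radical or cationic character there. The barrier was expected to lie above those of ordinary pericyclic steps for this reason. The forecaster argued that the two amino groups would stabilise the delocalised fragment left behind when C1 loosens. It thought that the two methyl groups on C1 would make the migrating carbon a tolerable radical or cation centre. Both effects were expected to temper the barrier but to leave the step a difficult one. The forecaster judged that the product should sit above the reactant, since a donor conjugation was thought to be exchanged for a cumulated unit. It reasoned that a carbon detached from both termini should show forming and breaking distances close to each other. The transition state was accordingly expected to be central.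

The geometry of the saddle point comes next. The calculation gives C1-C7 at 2.33 Å and C1-C8 at 2.17 Å at the transition state. A word on definitions is needed for what these distances hold in bonding: by bond order is meant the Wiberg bond order in the IAO basis, by charge the IAO charge, at B3LYP-D3(BJ)/def2-SVP on the data set's geometries. For the two bonds to the migrating carbon the calculation gives a bond order of 0.32 for C1-C7 at the transition state and a bond order of 0.40 for C1-C8. On the share of its change that each has made: C1-C7 has made 33% of its change in bond order, and C1-C8 has made 59% of its change in bond order. On the pair as a whole: the two forming and breaking bonds have made 46% of their change in bond order on average. The three-carbon frame shows a bond order of 1.49 for C8-C9 and a bond order of 1.12 for C9-C7. The charges on the reacting atoms come out as -0.18 e on C1, 0.14 e on C8 and 0.05 e on C7. The calculation also gives a synchronicity of 0.72 at the transition state.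

The question of height remains, and it needs a convention: unless something else is named, an energy here is an electronic energy at B3LYP-D3/TZVP in the gas phase, and a barrier is counted from the reactant as the data set optimised it on its own. The RGD1 data set reports no path followed from this saddle point at a DFT level; it assigned the saddle point to this reaction with a trained classifier; the energies, at B3LYP-D3/TZVP, are the set's own, and the bond orders and charges are ours, at B3LYP-D3(BJ)/def2-SVP on the set's geometries. For the forward direction the calculation gives a barrier of 88.3 kcal/mol in electronic energy at B3LYP-D3/TZVP in the gas phase (above the reactant as the data set optimised it on its own). The two sides of the reaction differ by a 16.5 kcal/mol reaction energy in electronic energy at B3LYP-D3/TZVP in the gas phase (between the molecules of the two sides, each as the data set optimised it on its own). For the way back the calculation gives a 71.8 kcal/mol reverse barrier in electronic energy at B3LYP-D3/TZVP in the gas phase (above the product as the data set optimised it on its own).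

The verdicts can now be given item by item. On the forming bond: the blind forecast of 2.15 Å for C1-C7 at the transition state came out 0.18 Å too short. On the breaking bond: the forecast of 2.20 Å for C1-C8 came out 0.03 Å too long, which counts as a hit. On the position of the saddle point between the two sides: the blind forecast that the transition state would be central holds: the transition state is central. On the height: the blind forecast of 48.0 kcal/mol for the barrier in electronic energy at B3LYP-D3/TZVP in the gas phase (above the reactant as the data set optimised it on its own) came out 40.3 kcal/mol too low.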